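Student: What exactly is meant by "the barrier" of this step?

Tutor: Start with the drawing: `COC(=O)COC(=O)[N:8]=[S@@:5](C)[CH2:9][CH3:1]>>[CH2:1]=[CH2:9].COC(=O)COC(=O)[NH:8][S:5]C`. In the reactant, S5 carries a methyl group, an ethyl group and a double bond to N8. The ethyl group is bound through C9, and its terminal carbon C1 holds H1. N8 bears a carbonyl group, and the oxygen on that carbonyl carbon leads through a methylene group to a methyl ester group. As drawn, H1-N8 forms, H1-C1 breaks and C9-S5 breaks, C1-C9 rises to a double bond, and S5-N8 drops to a single bond.

The step drawn here, read from left to right, is a syn elimination of a sulfilimine over five centres, the nitrogen taking the beta hydrogen, giving an alkene and a sulfenamide.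

The forecaster reasoned that the carbonyl group would draw on the lone pair of N8, leaving a weaker base and a harder proton transfer. The forecaster argued that a hydrogen transfer inside a small ring would be costly. The forecaster thought the polar sulfur-nitrogen bond and the three beta hydrogens would help. On the reaction energy the forecaster reasoned that a new carbon-carbon pi bond and a strong nitrogen-hydrogen bond would repay the carbon-sulfur and carbon-hydrogen bonds lost. The step should come out close to thermoneutral and slightly uphill.

Now for the numbers, and first the convention behind them. Unless the sentence names something else, read every energy as electronic energy at ωB97M-V/def2-TZVP on geometries from B3LYP-D3(BJ)/def2-SVP in the gas phase and every barrier as measured from the reactant at its lowest located minimum.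

The calculation gives a barrier of 34.4 kcal/mol above the reactant at its lowest located minimum, in electronic energy at ωB97M-V/def2-TZVP//B3LYP-D3(BJ)/def2-SVP in the gas phase. The blind forecast of 30.0 kcal/mol for the barrier in electronic energy above the reactant at its lowest located minimum at ωB97M-V/def2-TZVP//B3LYP-D3(BJ)/def2-SVP in the gas phase was 4.4 kcal/mol too low.

Ask next where the count starts. The path's own reactant end offers a second zero, with a barrier of 31.6 kcal/mol above the minimum at the reactant end of the path, in electronic energy at ωB97M-V/def2-TZVP//B3LYP-D3(BJ)/def2-SVP in the gas phase.

Now keep the structures and change the method. Level after level on the same structures (the saddle point and the minima on both sides, from B3LYP-D3(BJ)/def2-SVP), the barrier in electronic energy above the reactant at its lowest located minimum in the gas phase reads 22.3 kcal/mol at B3LYP-D3(BJ)/def2-SVP, 27.9 kcal/mol at B3LYP-D3(BJ)/def2-TZVP, 27.0 kcal/mol at ωB97X-D/def2-SVP and 34.4 kcal/mol at ωB97M-V/def2-TZVP. Two shifts belong beside that series. Set against B3LYP-D3(BJ)/def2-SVP, B3LYP-D3(BJ)/def2-TZVP//B3LYP-D3(BJ)/def2-SVP raises the barrier, counted from the reactant at its lowest located minimum, by 5.6 kcal/mol; both barriers are in electronic energy in the gas phase. Then the other one: set against B3LYP-D3(BJ)/def2-SVP, ωB97X-D/def2-SVP//B3LYP-D3(BJ)/def2-SVP raises the barrier, counted from the reactant at its lowest located minimum, by 4.7 kcal/mol; both barriers are in electronic energy in the gas phase.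

Last come the solvent models. The barrier, counted from the reactant at its lowest located minimum, rises by 2.8 kcal/mol on the way from the gas phase into a conductor-like polarizable continuum model of toluene, at B3LYP-D3(BJ)/def2-SVP, in electronic energy; the barrier, counted from the reactant at its lowest located minimum, rises by 1.7 kcal/mol on the way from the gas phase into the SMD (solvation model based on density) continuum model of toluene, at B3LYP-D3(BJ)/def2-SVP, in electronic energy. With the other solvent, the barrier, counted from the reactant at its lowest located minimum, rises by 5.1 kcal/mol on the way from the gas phase into a conductor-like polarizable continuum model of acetonitrile, at B3LYP-D3(BJ)/def2-SVP, in electronic energy; the barrier, counted from the reactant at its lowest located minimum, rises by 4.5 kcal/mol on the way from the gas phase into the SMD (solvation model based on density) continuum model of acetonitrile, at B3LYP-D3(BJ)/def2-SVP, in electronic energy.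

So where does the step lead? The path ends with a reaction energy that comes to -4.2 kcal/mol between the minima at the two ends of the path, in electronic energy at ωB97M-V/def2-TZVP//B3LYP-D3(BJ)/def2-SVP in the gas phase. The geometry's own level has a reaction energy that comes to -9.8 kcal/mol between the minima at the two ends of the path, in electronic energy at B3LYP-D3(BJ)/def2-SVP in the gas phase. The products, parted, show a reaction energy that comes to 2.2 kcal/mol between the separate, relaxed molecules of the two sides, in electronic energy at ωB97M-V/def2-TZVP//B3LYP-D3(BJ)/def2-SVP in the gas phase. The blind forecast of 4.0 kcal/mol for the reaction energy in electronic energy between the separate, relaxed molecules of the two sides at ωB97M-V/def2-TZVP//B3LYP-D3(BJ)/def2-SVP in the gas phase was 1.8 kcal/mol too high, which counts as a hit.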